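Which bonds have to be made, and which have to give way, in `[CH:3]#[N+:8][NH-:9].CC(C)(CC#N)[CH:4]=[O:6]>>CC(C)(CC#N)[C@H:4]1[NH:9][N:8]=[CH:3][O:6]1`? The labels answer that much. Two bonds form, C3-O6 and N9-C4. O6-C4 drops to a single bond, and C3-N8 is drawn triple on the left and double on the right. At the saddle point the reacting atoms form a ring of five atoms. The step drawn here, read from left to right, is a 1,3-dipolar cycloaddition of a nitrile imine to a carbonyl group.

A sceptic asks next where that saddle point comes from. It and the minima on both sides were optimised at B3LYP-D3(BJ)/def2-SVP, and every other level named below is a single point on those geometries. Two things remain open. How high is the barrier at each level? How far does the number differ from one level to another? Here the level is B3LYP-D3(BJ)/def2-SVP in the gas phase, energies are told in electronic energy and a barrier is measured from the separated molecules, save where something else is named.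

Take the differences ahead of the values. What does a change of basis set alone do to the barrier? From B3LYP-D3(BJ)/def2-SVP to B3LYP-D3(BJ)/def2-TZVP//B3LYP-D3(BJ)/def2-SVP the barrier, counted from the separated molecules, rises by 3.0 kcal/mol; both barriers are in electronic energy in the gas phase. What happens when functional and basis set both change? From B3LYP-D3(BJ)/def2-SVP to M06-2X/6-31G(d)//B3LYP-D3(BJ)/def2-SVP the barrier, counted from the separated molecules, moves by 0.1 kcal/mol: the two values count as about the same; both barriers are in electronic energy in the gas phase. One level remains to be asked about. From B3LYP-D3(BJ)/def2-SVP to ωB97X-D/def2-TZVP//B3LYP-D3(BJ)/def2-SVP the barrier, counted from the separated molecules, rises by 4.9 kcal/mol; both barriers are in electronic energy in the gas phase.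

Up to here these are differences. What are the barriers themselves? The geometry's own level comes in as the anchor, and the step has a barrier that comes to 3.3 kcal/mol above the separated molecules, in electronic energy at B3LYP-D3(BJ)/def2-SVP in the gas phase. The basis-set change brings a barrier that comes to 6.3 kcal/mol above the separated molecules, in electronic energy at B3LYP-D3(BJ)/def2-TZVP//B3LYP-D3(BJ)/def2-SVP in the gas phase. Next in the order stands a barrier that comes to 3.2 kcal/mol above the separated molecules, in electronic energy at M06-2X/6-31G(d)//B3LYP-D3(BJ)/def2-SVP in the gas phase. The remaining level brings a barrier that comes to 8.2 kcal/mol above the separated molecules, in electronic energy at ωB97X-D/def2-TZVP//B3LYP-D3(BJ)/def2-SVP in the gas phase.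

One question is still unanswered: how much energy separates the two sides of the drawn reaction? The anchor level has a reaction energy that comes to -52.7 kcal/mol between the separate, relaxed molecules of the two sides, in electronic energy at B3LYP-D3(BJ)/def2-SVP in the gas phase. The basis-set change brings a reaction energy that comes to -47.2 kcal/mol between the separate, relaxed molecules of the two sides, in electronic energy at B3LYP-D3(BJ)/def2-TZVP//B3LYP-D3(BJ)/def2-SVP in the gas phase. Next in the order stands a reaction energy that comes to -63.7 kcal/mol between the separate, relaxed molecules of the two sides, in electronic energy at M06-2X/6-31G(d)//B3LYP-D3(BJ)/def2-SVP in the gas phase. The remaining level brings a reaction energy that comes to -55.2 kcal/mol between the separate, relaxed molecules of the two sides, in electronic energy at ωB97X-D/def2-TZVP//B3LYP-D3(BJ)/def2-SVP in the gas phase.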